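Here is the drawing I was handed: `[C@H]1(O)[C@H]([C@@H](O[C@@H]1CO)c1ccnc(C(=O)N)c1[C:8]#[CH:2])O.[N-:4]=[N+:6]=[N:3]C1CCCCC1>>C1CC(CCC1)[n:3]1[n:6][n:4][cH:2][c:8]1-c1c([C@@H]2O[C@@H]([C@H]([C@H]2O)O)CO)ccnc1C(=O)N`. On the left is a pyridine ring with three neighbouring substituents: a primary amide, a terminal alkyne and a five-membered oxygen ring that carries two hydroxyl groups and a hydroxymethyl group. The alkyne stands between the other two, with C8 on the pyridine ring and C2 at the open end, where the one alkyne hydrogen is. The other reactant is the cyclohexyl azide, a chain of three nitrogens: N3 is bonded to the cyclohexane ring, N6 is the middle atom and N4 is the outer atom. Two bonds form: C2-N4 and C8-N3. The product has a new five-membered ring made of two carbons and three nitrogens. In that ring, C8 carries the pyridine ring, N3 carries the cyclohexyl group, and C2 keeps its hydrogen.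

The drawing shows a cycloaddition of an azide to a terminal alkyne that gives the 1,5-triazole.

The forecaster had the structures, the bonds that change, the method and the questions, and no number. The forecaster reasoned that both new bonds would form in one step. It reasoned that the azide and the alkyne would have to bend before much bonding repaid the effort. The forecaster expected further cost at C8, with the pyridine ring carrying neighbours on both sides. The cyclohexyl group on N3 would have to approach that site, and the aryl ring would have to twist. That twist should limit conjugation with the new ring. The forecaster also reasoned that the attraction between the two reactants would be partly lost at the saddle point. It judged that the electron-poor pyridine would give only a modest electronic benefit. The forecaster concluded that these penalties would outweigh that benefit, and it judged the barrier accordingly. The forecaster pictured a transition state with the two new bonds unequal. It reasoned that C2-N4 could advance easily at the open terminal carbon. It expected the cyclohexyl group and the ortho-disubstituted aryl ring to hold N3 further from C8. The forecaster guessed a length for each of the two bonds.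

Now for the calculation. The coordinates and energies were obtained with OrbMol v2, which is a neural network potential. The potential mimics ωB97M-V with def2-TZVPD. A small network taught on similar steps at the potential's target DFT level corrected geometries and energies alike. Barriers are counted from the partners' complex, in gas-phase electronic energy.

For this step the calculation finds a 27.0 kcal/mol barrier. The blind forecast of 25.0 kcal/mol for the barrier was 2.0 kcal/mol too low. The energy balance of the whole step is an energy of reaction of -66.0 kcal/mol, from one end of the path to the other. Just one starting arrangement and conformer of the partners was followed.

Next, the bonds. GFN2-xTB provided both the charges and the Wiberg bond orders. In the alkyne part, the transition state has a bond order of 2.51 for C2-C8 at the saddle. The azide part shows a bond order of 1.51 for N3-N6 and a bond order of 2.04 for N6-N4. The two new bonds show a bond order of 0.30 for C2-N4 and a bond order of 0.23 for C8-N3. The product, for scale, has C2-N4 of length 1.35 Å at the path's end and C8-N3 at 1.35 Å in the path's last minimum.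

Back at the transition state, the optimised structure shows C2-N4 at 2.10 Å at the transition state. The forecast of 2.08 Å for C2-N4 lay 0.02 Å too short. The bond on the pyridine side comes in at C8-N3 at 2.15 Å at the transition state. The forecast of 2.25 Å for C8-N3 came out 0.10 Å too long. A hydrogen bond that is not drawn joins a hydroxyl hydrogen of the substrate to N3 at the start.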